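`COCC[S:8]C.C/C=C/[CH2:5][Br:1]`

The forecaster thought first of the sulfur atom S8 striking the carbon C5 from the side opposite the bromine in `COCC[S:8]C.C/C=C/[CH2:5][Br:1]>>C/C=C/[CH2:5][S@@+:8](C)CCOC.[Br-:1]`. The step drawn here, read from left to right, is a bimolecular alkylation of a sulfide by an alkyl halide to a sulfonium salt. Partner A is `COCC[S:8]C`, which bears S8, and partner B is `C/C=C/[CH2:5][Br:1]`, which bears Br1 and C5. S8 carries a methyl group and a methoxyethyl chain, C5 is a methylene carbon next to a trans carbon-carbon double bond, and Br1 hangs on C5. Two bonds change: S8-C5 forms and C5-Br1 breaks. The drawn products are a sulfonium cation, with its positive charge on S8, and a bromide anion.

What height of barrier should such a step have? Two neutral molecules go in and a pair of opposite charges comes out. The forecaster reasoned that charge is created along the path. It expected the polar medium to stabilize the separating charges and so to hold the barrier down. The forecaster argued that the double bond should help too. It should conjugate with the developing p-like character at C5 in a trigonal transition state. Large, soft sulfur was thought to suit a soft leaving group. Bromide was expected to leave readily with its long, weak bond to carbon. The forecaster concluded that the barrier above the complex should come out reduced by the allylic activation.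

How long should the two partial bonds be at the top? The forecaster reasoned that both involve large atoms. It expected the forming S8-C5 distance and the breaking C5-Br1 distance both to be long and stretched beyond their equilibrium lengths.

And what should the transition state look like? The forecaster pictured the bromine well on its way out and the sulfur close in to a comparable degree. It concluded that the transition state should be central.

How high is the barrier in the calculation? Barriers are counted from the complex of the two partners; unless something else is named they are given in electronic energy, in a conductor-like polarizable continuum model of acetonitrile, at ωB97M-V/def2-TZVP//B3LYP-D3(BJ)/ma-def2-SVP (with p functions on hydrogen); the geometries were optimised in that medium too. With the saddle point and the minima on both sides kept as optimised at B3LYP-D3(BJ)/ma-def2-SVP (with p functions on hydrogen), the barrier in electronic energy above the complex of the two partners in a conductor-like polarizable continuum model of acetonitrile comes to 7.1 kcal/mol at B3LYP-D3(BJ)/ma-def2-SVP (with p functions on hydrogen), 7.7 kcal/mol at B3LYP-D3(BJ)/def2-TZVP, 14.9 kcal/mol at M06-2X/def2-TZVP, 14.8 kcal/mol at ωB97X-D/def2-TZVP and 15.1 kcal/mol at ωB97M-V/def2-TZVP. The blind forecast of 17.0 kcal/mol for the barrier in electronic energy above the complex of the two partners at ωB97M-V/def2-TZVP//B3LYP-D3(BJ)/ma-def2-SVP (with p functions on hydrogen) in a conductor-like polarizable continuum model of acetonitrile was 1.9 kcal/mol too high, which counts as a hit.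

What lies past the top of the climb? Next comes a reaction energy of -12.0 kcal/mol in electronic energy between the minima at the two ends of the path at ωB97M-V/def2-TZVP//B3LYP-D3(BJ)/ma-def2-SVP (with p functions on hydrogen) in a conductor-like polarizable continuum model of acetonitrile.

Which pair of frontier orbitals lies closer together? The gap from the HOMO of partner A to the LUMO of partner B at B3LYP-D3(BJ)/ma-def2-SVP (with p functions on hydrogen), 5.0 eV, is smaller than the gap from the HOMO of partner B to the LUMO of partner A at B3LYP-D3(BJ)/ma-def2-SVP (with p functions on hydrogen), 7.4 eV.

What does it cost to bring each partner into its shape at the top? The electronic distortion energy of partner B at B3LYP-D3(BJ)/ma-def2-SVP (with p functions on hydrogen) in a conductor-like polarizable continuum model of acetonitrile, 11.6 kcal/mol, is larger than that of partner A, 0.1 kcal/mol. The two distorted partners then meet with an electronic interaction energy of -8.5 kcal/mol between the two distorted partners at the transition state at B3LYP-D3(BJ)/ma-def2-SVP (with p functions on hydrogen) in a conductor-like polarizable continuum model of acetonitrile.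

How does charge move between the partners? Bond orders are Wiberg bond orders in the IAO basis and charges are IAO charges, at B3LYP-D3(BJ)/ma-def2-SVP (with p functions on hydrogen). On this count, partner A has given up 0.22 e of charge at the transition state, and partner B has taken up 0.22 e of charge at the transition state. Atom by atom, the path runs from a charge of 0.02 e on S8 at the reactant end of the path to a charge of 0.19 e on S8 at the transition state. The carbon in the middle runs from a charge of -0.23 e on C5 at the reactant end of the path to a charge of -0.12 e on C5 at the transition state. The departing atom runs from a charge of -0.18 e on Br1 at the reactant end of the path to a charge of -0.69 e on Br1 at the transition state.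

How do the three reacting atoms line up, and how long are the two bonds? The optimised structure has an angle S8-C5-Br1 of 159° at the transition state. For the bond to sulfur, the path offers S8-C5 at 1.86 Å at the product end of the path and S8-C5 at 2.75 Å at the transition state. The forecast of 2.50 Å for S8-C5 was 0.25 Å too short. The bond to bromine starts from C5-Br1 at 2.03 Å at the reactant end of the path and reaches C5-Br1 at 2.64 Å at the transition state. The forecast of 2.45 Å for C5-Br1 was 0.19 Å too short.

How far have the two bonds come at the top? The computed structure carries S8-C5 with a bond order of 0.22 and C5-Br1 with a bond order of 0.36. S8-C5 has made 24% of its change in bond order, and C5-Br1 has made 61% of its change in bond order. The sulfur's approach thus lags behind the bromine's departure, whereas the forecaster had pictured the two as comparable. The two forming and breaking bonds have made 42% of their change in bond order on average. Along the path the bonds change in one stage. The blind forecast that the transition state would be central holds: the transition state is central.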